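`c1ccc([N-:7][N+:3]#[CH:8])cc1.Fc1ccc([C:2]#[CH:5])cc1`

The drawn structures are the place to begin. On one partner, a phenyl ring sits directly on N7, the nitrogen that carries the formal negative charge. Next to it stands N3, which carries the formal positive charge and is joined to N7 on one side and, by a triple bond, to C8 on the other. C8 itself bears a single hydrogen and no other group. On the other partner, C2 and C5 are joined by a triple bond: C2 bears the fluorophenyl ring, with the fluorine para to the alkyne, while C5 is the terminal carbon and bears a hydrogen. The chain of N7, N3 and C8 therefore has one substituted end and one end bearing only hydrogen, and the alkyne shows the same contrast between C2 and C5.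

As drawn, the two molecules react as follows: `c1ccc([N-:7][N+:3]#[CH:8])cc1.Fc1ccc([C:2]#[CH:5])cc1>>Fc1ccc(-[c:2]2[n:7](-c3ccccc3)[n:3][cH:8][cH:5]2)cc1`. As drawn, from left to right, this step is a 1,3-dipolar cycloaddition of a nitrile imine to an alkyne. Two bonds form, C8-C5 and N7-C2, and they join the two hydrogen-bearing ends to each other and the two substituted ends to each other. The product as drawn is a five-membered ring with two neighbouring nitrogens; N7 keeps the phenyl ring, and C2, now its neighbour, keeps the fluorophenyl ring. The drawing leaves open where on the path the transition state lies, how high it stands, and in what order the two new bonds take shape.

In what follows, energies are given in electronic energy at B3LYP-D3(BJ)/def2-SVP in the gas phase, unless something else is named, and a barrier is counted from the complex of the two partners, and the bond orders are of Wiberg's kind, in the IAO basis. Two distances carry the account, C8-C5 and N7-C2. 1% into the stretch of the path in which the bonds change, the electronic energy at B3LYP-D3(BJ)/def2-SVP in the gas phase stands at 7.0 kcal/mol above the complex of the two partners; C8-C5 is 2.49 Å long (bond order 0.10), N7-C2 is 2.83 Å long (0.05).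

Where does the transition state lie? The transition state lies at 14% of the stretch of the path in which the bonds change. How far have the bond changes come there? Judged by how far the bond changes have come at the transition state, 14% on average (under 40% early, over 60% late), the transition state is early; the per cent of the stretch says where it lies on the way, which is another measure. How high does the transition state stand? The calculation places it at a 9.4 kcal/mol barrier in electronic energy above the complex of the two partners at B3LYP-D3(BJ)/def2-SVP in the gas phase. Beside it stands a 13.1 kcal/mol barrier in electronic energy above the complex of the two partners at ωB97M-V/def2-TZVP//B3LYP-D3(BJ)/def2-SVP in the gas phase.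

Do C8-C5 and N7-C2 change together, or one after the other? Along the path C8-C5 changes before N7-C2. In terms of progress, C8-C5 reaches half of its change at 31% of the stretch of the path in which the bonds change, and N7-C2 reaches half of its change at 68% of that stretch. The path runs in one stage.

Turn back to C8-C5 and N7-C2. 26% into the stretch of the path in which the bonds change, the electronic energy at B3LYP-D3(BJ)/def2-SVP in the gas phase stands at 5.3 kcal/mol above the complex of the two partners; C8-C5 is 1.99 Å long (bond order 0.54), N7-C2 is 2.66 Å long (0.20). The point at 26% of that stretch is not the path's end: its energy stands 103.6 kcal/mol above the minimum at the product end of the path. For the whole step, the calculation gives a reaction energy in electronic energy between the minima at the two ends of the path at B3LYP-D3(BJ)/def2-SVP in the gas phase that comes to -98.3 kcal/mol.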